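What happens, atom by atom, when this diazo compound meets this alkyne?

Good question, and the patient way to answer it is to start at the reactant end of the path, with the two molecules as they are drawn. The diazo compound is `C[C:7](c1ccccc1)=[N+:1]=[N-:8]`. Its carbon C7 bears a methyl group and a phenyl ring, and C7 is double-bonded to N1. N1 is double-bonded in turn to the terminal nitrogen N8. In this drawing N1 carries the formal positive charge and N8 the formal negative charge. The alkyne is `c1coc([C:4]#[CH:9])n1`. Its C4 is triple-bonded to C9, and C9 carries one hydrogen. The other substituent on C4 is a ring of carbon, nitrogen and oxygen atoms.

Put the two sides next to each other and the change can be read off: `C[C:7](c1ccccc1)=[N+:1]=[N-:8].c1coc([C:4]#[CH:9])n1>>C[C@:7]1(c2ccccc2)[N:1]=[N:8][CH:9]=[C:4]1c1ncco1`. The step drawn here, read from left to right, is a 1,3-dipolar cycloaddition of a diazo compound to an alkyne. Two bonds form, C7-C4 and N8-C9. Those two bonds close a new ring through C7, N1, N8, C9 and C4. In that ring C7-N1 drops to a single bond, and C4-C9 goes from a triple bond to a double bond. N1-N8 is drawn double on both sides. In the drawn ring, C7 holds the methyl group, the phenyl ring, N1 and C4 as its four neighbours, and C9 keeps its hydrogen.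

The drawings leave the heights and the distances along the way open, and for those we turn to the calculation. Here the level is B3LYP-D3(BJ)/def2-SVP in the gas phase, energies are told in electronic energy and a barrier is measured from the complex of the two partners, save where something else is named. By bond order is meant the Wiberg bond order in the IAO basis. Along the path the bonds change in one stage.

Now follow C7, C4, N8 and C9 along the path. Where does the transition state lie? The transition state comes at 34% of the stretch of the path in which the bonds change. Look at the distances from C7 to C4 and from N8 to C9 at that place: the point at 34% of the stretch of the path in which the bonds change has an electronic energy at B3LYP-D3(BJ)/def2-SVP in the gas phase of 16.4 kcal/mol above the complex of the two partners, with 2.34 Å for C7-C4 (bond order 0.25), 2.20 Å for N8-C9 (0.30).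

How high is the barrier to reach it? The calculation finds a barrier that comes to 16.4 kcal/mol above the complex of the two partners, in electronic energy at B3LYP-D3(BJ)/def2-SVP in the gas phase. Beside it stands a barrier that comes to 17.9 kcal/mol above the complex of the two partners, in electronic energy at ωB97M-V/def2-TZVP//B3LYP-D3(BJ)/def2-SVP in the gas phase.

How far have the two forming bonds come at the transition state? The two forming bonds have made 25% of their change in bond order at the transition state, on average: by that measure (under 40% early, over 60% late) it is early; where it lies on the way, in per cent of the stretch, is another measure.

Now look again at C7-C4 and N8-C9: the point at 76% of the stretch of the path in which the bonds change has an electronic energy at B3LYP-D3(BJ)/def2-SVP in the gas phase of 10.4 kcal/mol below the complex of the two partners, with 1.85 Å for C7-C4 (bond order 0.77), 1.74 Å for N8-C9 (0.84). The path goes on beyond the point at 76% of that stretch: the energy there is still 34.6 kcal/mol above the minimum at the product end of the path. The step has a reaction energy that comes to -45.0 kcal/mol between the minima at the two ends of the path, in electronic energy at B3LYP-D3(BJ)/def2-SVP in the gas phase.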